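The diene `[CH2:9]=[CH:6][C:4](=[CH2:3])Br` carries a bromine on C4, an internal carbon, and its two ends, C3 and C9, are methylene carbons. The aldehyde `[O:7]=[CH:1]Cc1ccncc1` has its carbonyl group at C1 and O7, and C1 also bears a methylene link to a pyridine ring. The second member replaces the bromine by a methoxy group, giving the diene `C=CC(=C)OC`, with the aldehyde as before. The reaction as drawn is `Br[C:4]([CH:6]=[CH2:9])=[CH2:3].c1cc(C[CH:1]=[O:7])ccn1>>Br[C:4]1=[CH:6][CH2:9][O:7][C@H:1](Cc2ccncc2)[CH2:3]1`: C3-C1 forms, C9-O7 forms, and a six-membered ring closes. C1-O7 drops to a single bond, C3-C4 and C6-C9 each drop to a single bond, and C4-C6 rises to a double bond. The varied group thus sits on an atom that forms no new bond, next to C3, which does.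

The forecaster reasoned that an unactivated aldehyde would react through the occupied orbital of the diene meeting the empty orbital of the carbonyl. It reasoned that density pushed into the diene should lower the barrier, especially density on C3 and C9. The forecaster expected the methoxy group to act as a strong donor and to put extra density on C3. That carbon would be the one to attack the electrophilic C1. The forecaster argued that bromine would be a weak donor and a noticeable withdrawer, and that it would leave the diene less nucleophilic. The forecaster concluded that the methoxy member would have the lower barrier, and it also guessed the size of the gap.

Unless something else is named, barriers are counted from the separated molecules and given in electronic energy, in the gas phase, at ωB97M-V/def2-TZVP//B3LYP-D3(BJ)/def2-SVP. The blind forecast that the methoxy member would have the lower barrier holds: the barrier in electronic energy above the separated molecules at ωB97M-V/def2-TZVP//B3LYP-D3(BJ)/def2-SVP in the gas phase for the methoxy member, 21.6 kcal/mol, is lower than that for the bromo member, 23.1 kcal/mol. As for the size of the gap, the blind forecast of 4.0 kcal/mol for the gap by which the methoxy member would lie below the other, both barriers taken in electronic energy above the separated molecules at ωB97M-V/def2-TZVP//B3LYP-D3(BJ)/def2-SVP in the gas phase, came out 2.5 kcal/mol too large. Set side by side in the calculation, the barrier in electronic energy above the separated molecules at ωB97M-V/def2-TZVP//B3LYP-D3(BJ)/def2-SVP in the gas phase of the methoxy member lies 1.5 kcal/mol below that of the bromo member.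

Each transition state is exo, with the reacting atoms in a ring of six. For what follows, bond orders are Wiberg bond orders in the IAO basis, at B3LYP-D3(BJ)/def2-SVP. The group on C4 stands next to C3. The bond to ask about next is C3-C1. The share of its change in bond order that C3-C1 has made at the transition state of the methoxy member, 56%, is larger than that at the transition state of the bromo member, 49%. The other forming bond is C9-O7: the share of its change in bond order that C9-O7 has made at the transition state of the bromo member, 34%, is larger than that at the transition state of the methoxy member, 26%. Within the methoxy member, C3-C1 is further along than C9-O7 at the transition state of the methoxy member. Across the two members, the mean share of their change in bond order that the two forming bonds have made at the transition state of the bromo member, 41%, and that at the transition state of the methoxy member, 41%, are about the same, and the transition state is central in both members. How evenly the two bonds change is given by one number for each member: the synchronicity at the transition state of the methoxy member, 0.63, is smaller than that at the transition state of the bromo member, 0.82.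

The step ends at the product `BrC1=CCO[C@H](Cc2ccncc2)C1` for the bromo member and at `COC1=CCO[C@@H](Cc2ccncc2)C1` for the methoxy member: the reaction energy in electronic energy between the separate, relaxed molecules of the two sides at ωB97M-V/def2-TZVP//B3LYP-D3(BJ)/def2-SVP in the gas phase for the bromo member, -30.4 kcal/mol, and that for the methoxy member, -29.9 kcal/mol, are about the same. A final comparison returns to the two barriers: the barrier in electronic energy above the separated molecules at B3LYP-D3(BJ)/def2-SVP in the gas phase for the methoxy member, 16.0 kcal/mol, is lower than that for the bromo member, 17.1 kcal/mol.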